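The ethyl member: `Br[C:6]([CH:4]=[CH2:9])=[CH2:2].CC[CH:1]=[O:5]>>CC[C@H:1]1[CH2:2][C:6](Br)=[CH:4][CH2:9][O:5]1`. The cyclopropyl member: `Br[C:6]([CH:4]=[CH2:9])=[CH2:2].C1CC1[CH:1]=[O:5]>>Br[C:6]1=[CH:4][CH2:9][O:5][C@@H:1](C2CC2)[CH2:2]1`.

The two reactions drawn here belong to one class: read from left to right, each is a hetero-Diels-Alder reaction of a diene with a heterodienophile.

One thing differs between the two drawings: the group on C1 of the aldehyde, an ethyl group in the ethyl member and a cyclopropyl ring in the cyclopropyl member. The aldehyde is propanal in the ethyl member and cyclopropanecarbaldehyde in the cyclopropyl member. In both, its carbonyl, C1 double-bonded to O5, is the heterodienophile. The diene is the same in both: bromobutadiene, a four-carbon chain running C2, C6, C4, C9, with the bromine on the inner carbon C6. Two bonds form. C2-C1 forms between one methylene end of the diene and the carbonyl carbon, and C9-O5 forms between the other methylene end and the carbonyl oxygen. No bond breaks outright. C1-O5 drops to a single bond, C2-C6 drops to a single bond and C4-C9 drops to a single bond, while C6-C4 rises to a double bond. The varied group is attached directly to C1, so it sits on an atom that gains a bond. Each product is a dihydropyran, a six-membered ring of O5, C1, C2, C6, C4 and C9, with the bromine still on C6 and the varied group on C1, now a stereocentre.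

Each structure is optimised at B3LYP-D3(BJ)/def2-SVP, and the harmonic frequencies are computed on it at the same level; the level and the medium stay the same throughout: B3LYP-D3(BJ)/def2-SVP, in the gas phase; the two barriers have the same kind of zero: the separated molecules; which barrier is the lower is said only for gaps over 1.0 kcal/mol; 298.15 K and 1 atm, ideal gas, are the conditions of the free energies; from two separated molecules a barrier in free energy also counts the free motion that is lost when the two move as one at the saddle point, which the electronic energy leaves out.

In electronic energy the barrier is 20.0 kcal/mol for the ethyl member and 22.3 kcal/mol for the cyclopropyl member: the ethyl member has the lower barrier, by 2.3 kcal/mol.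

In free energy, the ethyl member has a barrier of 35.7 kcal/mol and the cyclopropyl member one of 37.3 kcal/mol; between the two lies a gap of 1.6 kcal/mol, the ethyl member being the lower.

The change from electronic energy to free energy moves the ethyl member's barrier by +15.7 kcal/mol and the cyclopropyl member's by +15.0 kcal/mol; the cyclopropyl member's barrier less the ethyl member's makes a gap of +2.3 kcal/mol before the change and of +1.6 kcal/mol after, a move of 0.7 kcal/mol.

Over 509 counted pairs, made of 516 reactions of this class, a single barrier moves by a median of 15.2 kcal/mol, the gap of a pair by a median of 0.4 kcal/mol, signs left aside; eight of ten gaps stay within 0.7 kcal/mol; counted over the 357 pairs whose gap is called in electronic energy: the same order in free energy in 325, the other order in none, too close to call in 32; the count takes in this pair too.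

When a further pair of the class is taken up, the gap in electronic energy stands for the gap in free energy, give or take 0.7 kcal/mol in eight cases of ten; a single barrier is another matter: its median move, 15.2 kcal/mol, is at least twice the gap's, 0.4 kcal/mol; none of these numbers says how accurate the harmonic treatment is.

Worked on this pair: a move of 0.7 kcal/mol, within the allowance of 0.7 kcal/mol; the order of the two holds, with the ethyl member the lower in electronic energy as in free energy.

How often such an estimate holds was counted on some computed cases of the class; for further cases it may hold less often.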